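`FC(F)(F)/[CH:5]=[CH:4]/[CH:3]=[CH2:1].C[C:7](C(=O)C(F)(F)F)=[CH2:8]`

Let us read the board. C5 carries a trifluoromethyl group and one hydrogen, while C1, at the other end of that chain, is a bare methylene end. C7 carries a methyl group and a trifluoroacetyl group, and its neighbour C8 is a bare methylene end too. The step as drawn is `FC(F)(F)/[CH:5]=[CH:4]/[CH:3]=[CH2:1].C[C:7](C(=O)C(F)(F)F)=[CH2:8]>>C[C@:7]1(C(=O)C(F)(F)F)[CH2:1][CH:3]=[CH:4][C@@H:5](C(F)(F)F)[CH2:8]1`.

The step drawn here, read from left to right, is a Diels-Alder reaction.

C1-C7 forms and C5-C8 forms, and the product is a six-membered ring. C3-C4 rises to a double bond, while C1-C3, C4-C5 and C7-C8 each drop to a single bond. At the saddle point the reacting atoms form a ring of six atoms, and the shape is endo, with trifluoroacetyl as the reference group.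

The saddle point and the minima on both sides are optimised at B3LYP-D3(BJ)/def2-SVP, and every other level is a single point on those geometries. How high is the barrier at each level? What does leaving the geometry's own level do to it?

The setting, unless another is named: electronic energy, B3LYP-D3(BJ)/def2-SVP, the gas phase, with a barrier measured from the separated molecules.

We begin with the two levels that share a functional. With B3LYP-D3(BJ)/def2-SVP as the reference, M06-2X/6-31G(d)//B3LYP-D3(BJ)/def2-SVP gives a barrier, counted from the separated molecules, that is 2.9 kcal/mol higher, in electronic energy in the gas phase. Keeping that functional and changing the basis set, with B3LYP-D3(BJ)/def2-SVP as the reference, M06-2X/def2-TZVP//B3LYP-D3(BJ)/def2-SVP gives a barrier, counted from the separated molecules, that is 8.1 kcal/mol higher, in electronic energy in the gas phase. Next we take a level that shares its basis set with the geometry's own level. With B3LYP-D3(BJ)/def2-SVP as the reference, PBE0-D3(BJ)/def2-SVP//B3LYP-D3(BJ)/def2-SVP gives a barrier, counted from the separated molecules, that is 1.5 kcal/mol lower, in electronic energy in the gas phase. Our final level brings in another functional, on the basis set of the second level we took. With B3LYP-D3(BJ)/def2-SVP as the reference, ωB97M-V/def2-TZVP//B3LYP-D3(BJ)/def2-SVP gives a barrier, counted from the separated molecules, that is 8.5 kcal/mol higher, in electronic energy in the gas phase.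

So what are the barriers themselves? The barrier in electronic energy above the separated molecules in the gas phase, always with the saddle point and the minima on both sides as optimised at B3LYP-D3(BJ)/def2-SVP, comes to 8.3 kcal/mol at B3LYP-D3(BJ)/def2-SVP, 11.2 kcal/mol at M06-2X/6-31G(d), 16.4 kcal/mol at M06-2X/def2-TZVP, 6.8 kcal/mol at PBE0-D3(BJ)/def2-SVP and 16.8 kcal/mol at ωB97M-V/def2-TZVP.

Now we turn to the two ends of the step. Starting from the geometry's own level, the step carries a -43.4 kcal/mol reaction energy at B3LYP-D3(BJ)/def2-SVP in the gas phase, in electronic energy, between the separate, relaxed molecules of the two sides. The first single point gives a -50.0 kcal/mol reaction energy at M06-2X/6-31G(d)//B3LYP-D3(BJ)/def2-SVP in the gas phase, in electronic energy, between the separate, relaxed molecules of the two sides. The second brings a -42.3 kcal/mol reaction energy at M06-2X/def2-TZVP//B3LYP-D3(BJ)/def2-SVP in the gas phase, in electronic energy, between the separate, relaxed molecules of the two sides. With the third we write down a -53.6 kcal/mol reaction energy at PBE0-D3(BJ)/def2-SVP//B3LYP-D3(BJ)/def2-SVP in the gas phase, in electronic energy, between the separate, relaxed molecules of the two sides. The fourth gives a -44.6 kcal/mol reaction energy at ωB97M-V/def2-TZVP//B3LYP-D3(BJ)/def2-SVP in the gas phase, in electronic energy, between the separate, relaxed molecules of the two sides.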